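`Fc1c(F)c(F)c([C:8]#[N+:5][S-:2])c(F)c1F.C[C:3]#[C:1]CO>>C[c:3]1[s:2][n:5][c:8](-c2c(F)c(F)c(F)c(F)c2F)[c:1]1CO`

`Fc1c(F)c(F)c([C:8]#[N+:5][S-:2])c(F)c1F.C[C:3]#[C:1]Br>>C[c:3]1[s:2][n:5][c:8](-c2c(F)c(F)c(F)c(F)c2F)[c:1]1Br`

The two reactions drawn here belong to one class: read from left to right, each is a 1,3-dipolar cycloaddition of a nitrile sulfide to an alkyne.

One group is all that separates the two drawings: the group on C1. The hydroxymethyl member has a hydroxymethyl group there, bonded to C1 through its methylene carbon, with the hydroxyl oxygen on that carbon; the bromo member has a bromine atom bonded straight to C1. Everything else is shared. One partner is a nitrile sulfide: a pentafluorophenyl ring on C8, C8 triple-bonded to N5, and N5 bonded to S2, with a formal positive charge on N5 and a formal negative charge on S2. The other partner is an alkyne, with its triple bond between C1 and C3 and a methyl group on C3.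

In both members two bonds form, C8-C1 and S2-C3, and no bond breaks outright; the triple bonds C8-N5 and C1-C3 end up as ring bonds of the product. The changed group stands directly on a reacting atom, C1, one end of the new bond C8-C1.

Each product is an isothiazole, a five-membered ring with sulfur and nitrogen as neighbours. Around the ring, S2 is bonded to N5 and C3, C8 carries the pentafluorophenyl ring, C3 the methyl group, and C1, between C8 and C3, the hydroxymethyl group in the hydroxymethyl member's product and the bromine atom in the bromo member's.

The geometries come from B3LYP-D3(BJ)/def2-SVP for both kinds of energy, the harmonic frequencies from the same level; which barrier is the lower is said only for gaps over 1.0 kcal/mol; either member's barrier starts from the separated molecules; all barriers here come from one level, B3LYP-D3(BJ)/def2-SVP, in the gas phase; a free energy here means 298.15 K and an ideal gas at 1 atm for every molecule; at the saddle point the two molecules move as one: of two molecules' translation and rotation only one molecule's is left, and the free energy counts that loss where the electronic energy does not.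

For the hydroxymethyl member the barrier in electronic energy is 5.0 kcal/mol, for the bromo member it is 7.6 kcal/mol: the two lie 2.6 kcal/mol apart, and the hydroxymethyl member has the lower barrier.

In free energy the calculation gives 19.4 kcal/mol for the hydroxymethyl member and 18.5 kcal/mol for the bromo member; at 0.9 kcal/mol apart the two are too close to call.

The hydroxymethyl member's barrier moves by +14.4 kcal/mol from electronic energy to free energy, the bromo member's by +10.9 kcal/mol: the gap (the bromo member's barrier less the hydroxymethyl member's) goes from +2.6 kcal/mol to -0.9 kcal/mol and so moves by 3.5 kcal/mol.

With 343 pairs of 273 reactions of this class counted, a barrier's move has a median size of 11.8 kcal/mol, a gap's move one of 0.4 kcal/mol, and eight of ten gaps move by no more than 1.0 kcal/mol; the order that is called in electronic energy, in 116 pairs, stands in free energy in 84, is turned round in none and is too close to call in 32; this pair is among those counted.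

For a further pair of this class, the gap in electronic energy stands for the gap in free energy, give or take 1.0 kcal/mol in eight cases of ten; a single barrier is another matter: its median move, 11.8 kcal/mol, is at least twice the gap's, 0.4 kcal/mol; how true the harmonic treatment is lies outside these numbers.

This pair's own move of the gap, 3.5 kcal/mol, lies beyond the 1.0 kcal/mol that covers eight cases of ten; and the order that is called in electronic energy cannot be called in free energy.

How often such an estimate holds was counted on some computed cases of the class; for further cases it may hold less often.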